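`C(#N)c1c(=O)[nH][c:2](cc1C(C)C)[O-:4].c1cc(F)ccc1[CH2:9][Br:1]`

How high is the barrier for O4 to take C9 away from Br1?

The step as drawn is `C(#N)c1c(=O)[nH][c:2](cc1C(C)C)[O-:4].c1cc(F)ccc1[CH2:9][Br:1]>>c1(c([nH][c:2](cc1C(C)C)[O:4][CH2:9]c1ccc(cc1)F)=O)C#N.[Br-:1]`

What happens here is an SN2 attack on an alkyl halide by an aryloxide.

Which bonds have to change? O4-C9 forms and C9-Br1 breaks. On the left, O4 carries the negative charge of the substrate and sits on C2. On the right, O4 is bonded to both C2 and C9, and bromide stands alone as an anion.

Which groups sit at the reacting atoms? C9 is a methylene carbon, bonded to Br1 and to the fluorinated benzene ring. C2 is a ring carbon, flanked by the ring nitrogen with its hydrogen and by a ring carbon with its hydrogen. The isopropyl and cyano groups sit on other ring atoms, neither on C2 nor on its two neighbours.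

What angle do O4, C9 and Br1 make at the transition state? The optimised structure shows O4-C9-Br1 at 164° in the transition state.

How long are the two reacting bonds in that structure? The transition state shows lengths of 1.90 Å for O4-C9 and 2.66 Å for C9-Br1 in the transition state. Beside these stand C9-Br1 measuring 1.98 Å at the start of the path and O4-C9 measuring 1.45 Å at the product end of the path.

How much bonding do those two lengths carry? For these numbers, the charges and the Wiberg bond orders were taken from GFN2-xTB. The calculation puts O4-C9 with a bond order of 0.40 at the saddle and C9-Br1 with a bond order of 0.35.

And what of C2-O4, drawn single on both sides? The saddle point has C2-O4 with a bond order of 1.30.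

Which partner gives electrons? The substrate has given up charge at the saddle point, and the fluorobenzyl bromide has taken up charge at the saddle point.

That leaves the height of this saddle point. For the energy, numbers mean gas-phase electronic energy, measured from the partners' complex, where nothing else is named. A neural network potential named OrbMol v2 supplied the structures and energies. The calculation gives the step a barrier of 23.2 kcal/mol. A single starting conformer underlies the barrier. The potential was built to copy ωB97M-V in def2-TZVPD.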